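The ring oxygen, the lactone carbonyl group, the methyl group and the dimethylamide group sit on or next to the reacting atoms of `O=c1o[cH:4][cH:8][cH:3][cH:5]1.CN(C)C(=O)[C:7](C)=[CH2:6]>>CN(C)C(=O)[C@:7]1(C)[C@H:4]2OC(=O)[C@H:5]([CH:3]=[CH:8]2)[CH2:6]1`. The step drawn here, read from left to right, is a Diels-Alder reaction of a 2-pyrone with an alkene. The first reactant is a six-membered unsaturated lactone: one ring oxygen, one carbonyl carbon and four carbons that each bear one hydrogen. Of these four, C4 carries the ring oxygen and C5 the lactone carbonyl carbon. The second reactant is an alkene whose double bond joins C6, a methylene end, to C7, which bears a methyl group and the dimethylamide group, attached through its carbonyl carbon. The product is a single bridged bicycle with C4 and C5 as its bridgeheads. Two bonds form: C5-C6 joins the methylene end to the ring carbon beside the lactone carbonyl group, and C4-C7 joins the oxygen-bearing ring carbon to the alkene carbon that holds the amide. C5-C3 and C8-C4 each drop to a single bond, C6-C7 drops to a single bond, and C3-C8 rises to a double bond. No bond breaks in the drawing. Three bridges of two atoms each link C4 and C5: the ring oxygen with the carbonyl carbon, C8 with C3, and C7 with C6. In the product C7 is a quaternary carbon, and C4, C5 and C7 are drawn as stereocentres. Both reaction energies are differences between the separate, relaxed molecules of the two sides, product side less reactant side; the geometries, the harmonic frequencies and the energies all come from one level, B3LYP-D3(BJ)/def2-SVP in the gas phase; the class is one in which two molecules become one; 298.15 K, every species an ideal gas at 1 atm. The correction of this step is +19.2 kcal/mol: its reaction energy is -24.2 kcal/mol in electronic energy and -5.0 kcal/mol in free energy. The entropy term alone comes to +15.7 kcal/mol: the product is one molecule where two moved and turned freely, and that motion is now vibration; the rest of the correction, +3.5 kcal/mol, is zero-point energy and thermal enthalpy. Whatever the class, over 22,021 computed steps in which two molecules become one, the largest with 28 non-hydrogen atoms, the corrections centre on a median of +18.1 kcal/mol, with four in five between +16.1 kcal/mol and +19.7 kcal/mol; for a step whose class is not counted, that gives: electronic reaction energy plus 18.1 kcal/mol, margin 2.0 kcal/mol. That margin comes from the classes counted, most of them cycloadditions, and does not hold for every class: many steps that join two molecules add only about 15 kcal/mol. In this class by itself 317 steps are counted: a median correction of +18.8 kcal/mol, with four in five from +18.1 kcal/mol to +19.5 kcal/mol; this step's own correction lies inside that range. For a further step of the class: add 18.8 kcal/mol to its electronic reaction energy to obtain the one in free energy; margin 0.7 kcal/mol, as far as that range reaches from the median; it is the correction's spread that the margin measures: how accurate the reaction energy is at this level is another matter. On this step the coarser rule gives -6.1 kcal/mol against -5.0 kcal/mol computed: 1.1 kcal/mol apart, inside the coarser rule's margin of 2.0 kcal/mol. By the class's median, -24.2 kcal/mol plus 18.8 kcal/mol, the estimate for this step is -5.4 kcal/mol: a gap of 0.4 kcal/mol to the computed -5.0 kcal/mol, inside the class's margin of 0.7 kcal/mol; on this step the class's rule is the closer of the two.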